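Start with what the forecaster could see, and what it could not. The forecaster saw the structures, the bonds that change, the level, the medium and the question asked, and it saw no number of the calculation. You begin from the same place, with the reaction as drawn: `Clc1ccccc1[C:9]#[N+:4][O-:1].C[C:8]#[CH:2]>>C[c:8]1[c:9](-c2ccccc2Cl)[n:4][o:1][cH:2]1`.

The step drawn here, read from left to right, is a 1,3-dipolar cycloaddition of a nitrile oxide to an alkyne.

Let us name the players. Partner A is `[O-:1][N+:4]#[C:9]c1ccccc1Cl`, which bears O1, N4 and C9, and partner B is `[CH:2]#[C:8]C`, which bears C2 and C8. Now read the drawing. C9 carries the ring with the ortho chlorine, C8 carries the methyl group, and C2 carries a hydrogen. Two bonds form, C9-C8 and O1-C2, so a ring of five atoms closes: O1, N4, C9, C8 and C2.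

What would you have said in the forecaster's seat? The forecaster reasoned that the closing of this ring would release a great deal of energy. It concluded that the transition state should be early. Both new distances should still be long at that point. The forecaster expected the oxygen-carbon distance to stay slightly the longer of the two. And the barrier? The aryl group on C9 was thought to conjugate only weakly with the dipole, so it should neither raise nor lower the barrier much. The forecaster judged the pairing of C9 with the methyl-bearing C8 to be the awkward one, since the two substituted ends would meet. It expected a barrier somewhat above that of a simple nitrile oxide with a terminal alkyne. It reasoned that the entropy lost in bringing two molecules together should add to the free-energy barrier.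

Now to the calculation. The path runs in one stage, and the saddle point on that path has a single imaginary frequency of 455i cm-1. What about the distances? Take the new carbon-carbon bond, where the optimised structure has C9-C8 measuring 2.24 Å at the transition state. The forecast of 2.24 Å for C9-C8 proved exactly right, which counts as a hit. The new bond at the oxygen end comes in with O1-C2 measuring 2.27 Å. The forecast of 2.32 Å for O1-C2 proved 0.05 Å too long, which counts as a hit. For scale, the finished ring has C9-C8 measuring 1.44 Å at the product end of the path and O1-C2 measuring 1.34 Å.

You need a second scale for the bonds. Here charges are IAO charges and bond orders are Wiberg bond orders in the IAO basis, at B3LYP-D3(BJ)/def2-SVP. The new bonds at the saddle point show a bond order of 0.26 for C9-C8 at the transition state and a bond order of 0.23 for O1-C2. Among the bonds that the partners bring along, the same structure has a bond order of 1.41 for N4-O1, a bond order of 2.08 for C9-N4 and a bond order of 2.59 for C8-C2. How does that convert into progress along the path? C9-C8 stands at 22% of its change in bond order, and O1-C2 stands at 19% of its change in bond order. C9-C8 and O1-C2 are about equally far along at the transition state. The imaginary mode adds its own view of the motion: C9-C8 makes up 67% of the stretching of the two forming bonds in the imaginary mode, and O1-C2 makes up 33% of the stretching of the two forming bonds in the imaginary mode. Then comes the overall figure: the two forming bonds have made 21% of their change in bond order on average at the transition state. The blind forecast that the transition state would be early holds: the saddle point is early.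

What happens to the charges on the reacting ends? Compare each atom at both points. O1 shows a charge of -0.35 e on O1 at the reactant end of the path and then a charge of -0.30 e on O1 at the transition state. On the alkyne side, C2 shows a charge of -0.24 e on C2 at the reactant end of the path and then a charge of -0.19 e on C2 at the transition state.

Next, the energies. One convention serves from here on: what follows is free energy (harmonic, 1 M) at ωB97M-V/def2-TZVP on geometries from B3LYP-D3(BJ)/def2-SVP in the gas phase, with each barrier counted from the separated molecules, wherever nothing else is named. What does it cost to bring the partners into their saddle-point shapes? The electronic distortion energy of partner A at B3LYP-D3(BJ)/def2-SVP in the gas phase, 19.5 kcal/mol, is larger than that of partner B, 7.1 kcal/mol. Set the attraction between the distorted partners beside those costs, and the 19.5 kcal/mol of electronic energy to distort partner A, the 7.1 kcal/mol of electronic energy to distort partner B and the electronic interaction energy of -14.5 kcal/mol between them add up to the barrier of 12.1 kcal/mol in electronic energy above the separated molecules at B3LYP-D3(BJ)/def2-SVP in the gas phase.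

Which orbital pair should you look at? Partner A has the HOMO of partner A at -6.6 eV at B3LYP-D3(BJ)/def2-SVP and the LUMO of partner A at -1.8 eV at B3LYP-D3(BJ)/def2-SVP. Partner B has the HOMO of partner B at -7.3 eV at B3LYP-D3(BJ)/def2-SVP and the LUMO of partner B at 1.3 eV at B3LYP-D3(BJ)/def2-SVP. Across the two partners, the gap from the HOMO of partner A to the LUMO of partner B at B3LYP-D3(BJ)/def2-SVP, 7.9 eV, is larger than the gap from the HOMO of partner B to the LUMO of partner A at B3LYP-D3(BJ)/def2-SVP, 5.6 eV.

And what does a surrounding continuum do? At B3LYP-D3(BJ)/def2-SVP, in electronic energy, a conductor-like polarizable continuum model of acetonitrile in place of the gas phase raises the barrier, counted from the separated molecules, by 1.5 kcal/mol. For the other solvent, at B3LYP-D3(BJ)/def2-SVP, in electronic energy, a conductor-like polarizable continuum model of toluene in place of the gas phase moves the barrier, counted from the separated molecules, by 0.9 kcal/mol: the two values count as about the same.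

What does the whole step deliver? The two ends of the path are joined by a reaction energy that comes to -65.6 kcal/mol in free energy (harmonic, 1 M) between the separate, relaxed molecules of the two sides at ωB97M-V/def2-TZVP//B3LYP-D3(BJ)/def2-SVP in the gas phase.

That leaves the climb itself. How high does the free energy stand at the saddle point? The barrier in free energy (harmonic, 1 M) above the separated molecules in the gas phase, always with the saddle point and the minima on both sides as optimised at B3LYP-D3(BJ)/def2-SVP, comes to 22.7 kcal/mol at B3LYP-D3(BJ)/def2-SVP, 28.2 kcal/mol at M06-2X/6-311+G(d,p), 30.4 kcal/mol at M06-2X/def2-TZVP, 23.1 kcal/mol at PBE0-D3(BJ)/def2-SVP and 26.9 kcal/mol at ωB97M-V/def2-TZVP. The blind forecast of 27.0 kcal/mol for the barrier in free energy (harmonic, 1 M) above the separated molecules at ωB97M-V/def2-TZVP//B3LYP-D3(BJ)/def2-SVP in the gas phase proved 0.1 kcal/mol too high, which counts as a hit.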